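What has to happen to the bonds in `C[N+:1](C)([CH2:2][CH3:3])[CH-:6][c:5]1ccc(Br)cc1>>[CH2:3]=[CH2:2].C[N:1](C)[CH2:6][c:5]1ccc(Br)cc1`, and how high is the barrier of this step?

The bond to be made is H3-C6, and the bonds to be broken are H3-C3 and C2-N1. The step drawn here, read from left to right, is an alpha',beta elimination of a free ammonium ylide over five centres, the ylide carbon taking the beta hydrogen, giving an alkene and a tertiary amine. The reactant is one molecule that carries both formal charges: N1 is positive, and C6, bonded directly to it, is negative. N1 bears four carbons: two methyl groups, C6, and C2 of an ethyl group. C2 is a methylene joined to the methyl carbon C3, and H3 is one of the three hydrogens on C3. C6 bears one hydrogen and the ring carbon C5 of a para-bromophenyl ring. In the first product, ethene, `[CH2:3]=[CH2:2]`, C3-C2 rises to a double bond, and C3 and C2 each bear two hydrogens. In the second product, the tertiary amine `C[N:1](C)[CH2:6][c:5]1ccc(Br)cc1`, C6 is a neutral methylene between N1 and C5, with H3 as one of its two hydrogens, and N1 is neutral and bears three carbons.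

Both barriers count from the reactant at its lowest located minimum, at B3LYP-D3(BJ)/def2-SVP in the gas phase, with geometries and harmonic frequencies of that level; in this class one molecule passes through the saddle point. Zero-point energy is what a molecule's vibrations keep at absolute zero; a barrier takes in its change from starting point to saddle point. This step has an electronic barrier of 9.2 kcal/mol; with zero-point energy it stands at 5.7 kcal/mol: a correction of -3.5 kcal/mol. The corrections of 35 counted steps of the class have a median of -3.2 kcal/mol; four fifths lie from -4.0 kcal/mol to -1.6 kcal/mol; the step told here lies inside that range. The electronic barrier of a further step, lowered by 3.2 kcal/mol, estimates the barrier with zero-point energy; the margin, 1.6 kcal/mol, was enough for at least four in five counted steps. 9.2 kcal/mol less 3.2 kcal/mol leaves 6.0 kcal/mol; computed: 5.7 kcal/mol; the gap, 0.3 kcal/mol, lies inside the margin. On the same geometries the more reliable ωB97M-V/def2-TZVP gives this step an electronic barrier of 19.0 kcal/mol.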